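`c1ccc([C:8]#[N+:2][S-:7])cc1.COC[C:1]#[CH:6]>>COC[c:1]1[c:8](-c2ccccc2)[n:2][s:7][cH:6]1`

`c1ccc([C:8]#[N+:2][S-:7])cc1.c1cc([C:1]#[CH:6])co1>>c1ccc(-[c:8]2[n:2][s:7][cH:6][c:1]2-c2ccoc2)cc1`

The two reactions drawn here belong to one class: read from left to right, each is a 1,3-dipolar cycloaddition of a nitrile sulfide to an alkyne.

The only difference between the two drawings is the group on C1: a methoxymethyl group in the methoxymethyl member, a 3-furyl group in the 3-furyl member. In the methoxymethyl member, C1 carries a methylene carbon, and that carbon is tied to an oxygen with a methyl group on it. The 3-furyl group is a five-membered ring with one oxygen in it, attached to the alkyne through a ring carbon with one other ring carbon between it and that oxygen.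

Both members use the same nitrile sulfide: a phenyl ring on C8, C8 triply bonded to N2, and N2 bonded to S7, with the plus charge drawn on N2 and the minus charge on S7. The other partner in each is a terminal alkyne: C1 triply bonded to C6, with a hydrogen on C6.

Two bonds form in both reactions, C8-C1 and S7-C6. No bond is drawn as breaking: C8-N2 and C1-C6 stay in place as bonds of the new ring. The changed group sits directly on C1, one end of the new C8-C1 bond.

Each product is an isothiazole, a five-membered ring with sulfur and nitrogen side by side. Its ring runs S7, N2, C8, C1, C6 and back to S7, with the phenyl ring on C8, a hydrogen on C6, and the methoxymethyl group or the 3-furyl group on C1.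

Electronic energy and the gas phase apply to every barrier here; a gap is called only where it is larger than 1.0 kcal/mol; the energies at both levels rest on the geometries optimised at B3LYP-D3(BJ)/def2-SVP; the two barriers have the same kind of zero: the separated molecules.

At B3LYP/def2-SVP the calculation gives 15.6 kcal/mol for the methoxymethyl member and 19.5 kcal/mol for the 3-furyl member: the two lie 3.9 kcal/mol apart, and the methoxymethyl member has the lower barrier.

The barriers at B3LYP-D3(BJ)/def2-SVP are 7.1 kcal/mol for the methoxymethyl member and 7.4 kcal/mol for the 3-furyl member; the gap, 0.3 kcal/mol, is too close to call.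

Going from B3LYP/def2-SVP to B3LYP-D3(BJ)/def2-SVP, the barrier of the methoxymethyl member moves by -8.5 kcal/mol, that of the 3-furyl member by -12.1 kcal/mol; with its sign, as the 3-furyl member's barrier less the methoxymethyl member's, the gap reads +3.9 kcal/mol and then +0.3 kcal/mol: a move of 3.6 kcal/mol.

For the 383 pairs counted in this class, which 291 reactions make up, a single barrier moves by a median of 7.9 kcal/mol, the gap of a pair by a median of 0.3 kcal/mol, signs left aside; eight of ten gaps stay within 1.2 kcal/mol; of the 148 pairs with a called gap at B3LYP/def2-SVP the order is the same at B3LYP-D3(BJ)/def2-SVP for 94, the other way round for 15 and too close to call for 39; this pair is among those counted.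

Should a further pair of this class come up, the gap at B3LYP-D3(BJ)/def2-SVP is estimated as the gap at B3LYP/def2-SVP, plus or minus 1.2 kcal/mol in eight cases of ten; against a gap's 0.3 kcal/mol, a barrier's own median move is 7.9 kcal/mol: twice as much or more; the 1.2 kcal/mol comes from the spread of the gaps' moves and says nothing of the error of either level.

The gap of this pair moves by 3.6 kcal/mol, which lies beyond the 1.2 kcal/mol that covers eight cases of ten; the pair's order, called at B3LYP/def2-SVP, comes too close to call at B3LYP-D3(BJ)/def2-SVP.

How often such an estimate holds was counted on some computed cases of the class; for further cases it may hold less often.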